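The left side of `Fc1cc(F)cc(C[C:9]#[CH:3])c1.Cl[B:7](Cl)[Cl:8]>>Fc1cc(F)cc(C/[C:9](=[CH:3]/[B:7](Cl)Cl)[Cl:8])c1` holds two molecules. In the first, C3 is the terminal alkyne carbon and bears a hydrogen, while its neighbour C9 bears a methylene group that links it to a phenyl ring with two fluorine atoms. In the second, B7 carries three chlorine atoms, and Cl8 is one of them. C3-B7 forms, C9-Cl8 forms, and B7-Cl8 breaks. C3-C9 is drawn triple on the left and double on the right. In the product, C3 keeps its hydrogen and carries B7 with two chlorine atoms, while C9 carries Cl8 and the methylene group.

As drawn, from left to right, this step is a haloboration of an alkyne, boron and the halogen adding to one side over four centres.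

How high is the barrier of this step? From which starting point is that height counted, and how far does the number move with the level of theory and the medium?

For the energies that answer these questions, unless something else is named, barriers are counted from the separated molecules and given in electronic energy, in the gas phase, at ωB97M-V/def2-TZVP//B3LYP-D3(BJ)/def2-SVP. For this step the calculation finds a barrier of 13.1 kcal/mol in electronic energy above the separated molecules at ωB97M-V/def2-TZVP//B3LYP-D3(BJ)/def2-SVP in the gas phase.

The minimum at the reactant end of the path is the complex of the two partners, and it offers a second starting point. The same saddle point then carries a barrier of 18.3 kcal/mol in electronic energy above the complex of the two partners at ωB97M-V/def2-TZVP//B3LYP-D3(BJ)/def2-SVP in the gas phase. The distance between the two starting points can also be read at the level of the geometries. Counted from the complex of the two partners the barrier in electronic energy at B3LYP-D3(BJ)/def2-SVP in the gas phase is 7.5 kcal/mol higher than counted from the separated molecules. One caution: in a basis of this size each partner borrows the other's basis functions once the two are close, which lowers the complex and the transition state by a few kcal/mol against the separated molecules (basis-set superposition).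

The next question concerns the level of theory, with the structures left untouched. Level after level on the same structures (the saddle point and the minima on both sides, from B3LYP-D3(BJ)/def2-SVP), the barrier in electronic energy above the separated molecules in the gas phase reads 8.2 kcal/mol at B3LYP-D3(BJ)/def2-SVP, 7.1 kcal/mol at B3LYP-D3(BJ)/6-31G(d), 12.3 kcal/mol at B3LYP-D3(BJ)/def2-TZVP, 14.2 kcal/mol at M06-2X/6-311+G(d,p) and 13.1 kcal/mol at ωB97M-V/def2-TZVP. Set against the level of the geometries, from B3LYP-D3(BJ)/def2-SVP to B3LYP-D3(BJ)/6-31G(d)//B3LYP-D3(BJ)/def2-SVP the barrier, counted from the separated molecules, falls by 1.1 kcal/mol; both barriers are in electronic energy in the gas phase. Likewise, from B3LYP-D3(BJ)/def2-SVP to B3LYP-D3(BJ)/def2-TZVP//B3LYP-D3(BJ)/def2-SVP the barrier, counted from the separated molecules, rises by 4.1 kcal/mol; both barriers are in electronic energy in the gas phase. The third comparison of this kind changes functional and basis set at once: from B3LYP-D3(BJ)/def2-SVP to M06-2X/6-311+G(d,p)//B3LYP-D3(BJ)/def2-SVP the barrier, counted from the separated molecules, rises by 6.0 kcal/mol; both barriers are in electronic energy in the gas phase.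

The medium comes last. Toluene enters the calculation through two continuum models. At B3LYP-D3(BJ)/def2-SVP, in electronic energy, a conductor-like polarizable continuum model of toluene in place of the gas phase lowers the barrier, counted from the separated molecules, by 3.1 kcal/mol, and at B3LYP-D3(BJ)/def2-SVP, in electronic energy, the SMD (solvation model based on density) continuum model of toluene in place of the gas phase lowers the barrier, counted from the separated molecules, by 2.7 kcal/mol. Acetonitrile enters through two as well. At B3LYP-D3(BJ)/def2-SVP, in electronic energy, a conductor-like polarizable continuum model of acetonitrile in place of the gas phase lowers the barrier, counted from the separated molecules, by 6.0 kcal/mol, and at B3LYP-D3(BJ)/def2-SVP, in electronic energy, the SMD (solvation model based on density) continuum model of acetonitrile in place of the gas phase lowers the barrier, counted from the separated molecules, by 6.6 kcal/mol.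

Where does the step lead? The step has a reaction energy that comes to -16.4 kcal/mol in electronic energy between the minima at the two ends of the path at B3LYP-D3(BJ)/def2-SVP in the gas phase. It also has a reaction energy that comes to -14.6 kcal/mol in electronic energy between the minima at the two ends of the path at ωB97M-V/def2-TZVP//B3LYP-D3(BJ)/def2-SVP in the gas phase.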